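The starting molecule is an allyl aryl ether: a benzene ring bearing an allyloxy group and, opposite it, a methoxymethyl group. The product is a cyclohexadienone with the allyl group on the ring carbon next to the carbonyl.

`COC[c:5]1cc[c:3]([O:6][CH2:8][CH:2]=[CH2:10])[cH:1][cH:9]1>>COC[C:5]1=[CH:9][C@@H:1]([CH2:10][CH:2]=[CH2:8])[C:3](=[O:6])C=C1`

As drawn, C1-C10 forms and O6-C8 breaks.

The Wiberg bond orders (IAO basis, at B3LYP-D3(BJ)/def2-SVP) of the bonds that change, each at the reactant end of the path, at the transition state and at the product end: C1-C10 0.00, 0.34, 0.94; O6-C8 0.95, 0.25, 0.00; C3-O6 1.06, 1.47, 1.78; C8-C2 1.02, 1.53, 1.97; C1-C3 1.38, 1.17, 0.96; C2-C10 1.97, 1.43, 1.03; C1-C9 1.42, 1.28, 1.03; C9-C5 1.43, 1.54, 1.77.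

O6-C8 is the link between the ether oxygen and the allyl methylene group, and C1-C10 joins the ring carbon next to the oxygen-bearing carbon to the terminal carbon of the allyl group. In the calculation, of the bonds that form or break, O6-C8, which breaks, has come furthest at the transition state, 74% of its change in bond order, and C1-C10, which forms, least, 36%.

Over the bonds that form or break (C1-C10 and O6-C8), and not over those that only change their order, the synchronicity at the transition state comes to 0.65; at 1 all of them would have gone through the same share of their change in bond order.

Atom by atom, the IAO charge, at B3LYP-D3(BJ)/def2-SVP, in e at the reactant end of the path, the transition state, the product end: C1 -0.20, -0.16, -0.15; C3 0.20, 0.28, 0.35; O6 -0.33, -0.45, -0.42; C8 -0.04, -0.16, -0.30; C2 -0.13, -0.16, -0.12; C10 -0.29, -0.20, -0.22; C9 -0.14, -0.14, -0.11; C5 -0.04, -0.03, -0.03.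

O6 is the ether oxygen, which the product drawing shows as a carbonyl oxygen. C8 is the methylene carbon attached to it, which the product drawing shows as the terminal alkene carbon of the allyl side chain. According to the computed charges, among the labelled atoms O6 and C8 have become more negative on the way to the transition state, by 0.12 e and 0.12 e, more than any other.

The Wiberg orders of an atom's own changing bonds, summed at the reactant end of the path, then at the transition state, then at the product end: O6 (O6-C8 and C3-O6): 2.01, 1.72, 1.78, with a value at the transition state that is neither its lowest nor its highest by as much as 0.10; C8 (O6-C8 and C8-C2): 1.97, 1.78, 1.97, with its lowest value at the transition state.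

Six labelled atoms, running from the ring carbon C1 through C3, O6, C8 and C2 to C10, make up the boat-shaped ring of the transition state, while the bond C9-C5 lies outside that ring. For this passage of the allyl group from oxygen to carbon the calculation gives a barrier of 44.8 kcal/mol in electronic energy above the reactant at its lowest located minimum at ωB97M-V/def2-TZVP//B3LYP-D3(BJ)/def2-SVP in the gas phase.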